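Which bonds have to be made and broken in `O=[C:9]=[CH2:3].FC[C:1]#[CH:8]>>O=[C:9]1[CH2:3][CH:8]=[C:1]1CF`: C3-C8, C9-C1, or others as well?

As drawn, from left to right, this step is a [2+2] cycloaddition of a ketene with an alkyne to a cyclobutenone.

C3-C8 and C9-C1 form, and the drawing shows no atom leaving its partner. C3-C9 drops to a single bond. C1-C8, the triple bond of the alkyne, is a double bond in the product.

What stands at the four reacting carbons? In the ketene, C9 carries the oxygen and C3 carries two hydrogens. In the alkyne, C8 is the terminal carbon with one hydrogen, and C1 bears a fluoromethyl group.

Which way round do the two molecules join? The product's ring runs C9, C3, C8, C1, with the fluoromethyl group on the ring carbon bonded to the carbonyl carbon C9.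

As its zero a barrier has the separated molecules; a solvent model enters by single points alone, on the geometries optimised in the gas phase; the level is B3LYP-D3(BJ)/def2-SVP throughout, and the kind of energy is electronic. This step's barrier is 24.7 kcal/mol in the gas phase and 23.0 kcal/mol in a conductor-like polarizable continuum model of acetonitrile; that makes a shift of -1.7 kcal/mol. Among the steps counted for the class, 80 in all, the median shift of the barrier is -1.7 kcal/mol; eight of ten lie between -3.2 kcal/mol and -0.4 kcal/mol; this step, itself counted, lies within that span. Should a further step of the class come up, take 1.7 kcal/mol off its barrier in the gas phase to estimate the one in the conductor-like model of acetonitrile; that estimate has a margin of 1.5 kcal/mol (so far does the span reach from its median); that margin is on the change of medium alone; with 1.5 kcal/mol of margin on 1.7 kcal/mol, eight cases of ten share the sign of the shift, while its size runs from -3.2 kcal/mol to -0.4 kcal/mol. For the step at hand, 24.7 kcal/mol less 1.7 kcal/mol gives 23.0 kcal/mol, the very value computed in the conductor-like model of acetonitrile, to the tenth; with nothing taken off the gap would be 1.7 kcal/mol.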